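In `C[CH:7]=[C:9]=N.O=[CH:8][OH:2]>>[H]/N=[C:9](\[CH:8]=O)[CH:7](C)[OH:2]`, C7 carries a methyl group and a hydrogen and is doubly bonded to C9, C9 carries a doubly bonded nitrogen, and C8 carries a hydrogen, a carbonyl oxygen and the hydroxyl oxygen O2. A carbon-carbon bond forms, a carbon-oxygen bond forms, a carbon-oxygen bond breaks and a carbon-carbon double bond becomes a single bond: this step and the other members of its class, steps that start from two molecules, taken from a public data set and computed anew, share this pattern of bonds. Membership goes by the changing bonds and by which of them share an atom, not by what else the molecules bear; the largest member has 10 non-hydrogen atoms. The molecule on the left is a ketenimine, a chain of C7, C9 and nitrogen joined by two consecutive double bonds, with C9 at its centre and a hydrogen on the nitrogen. The molecule on the right is formic acid, with O2 bearing the hydroxyl hydrogen. C9 of the ketenimine takes up C8 of the acid, and the C9-C8 bond forms. The hydroxyl oxygen O2 passes from C8 to C7: the C8-O2 bond breaks and the C7-O2 bond forms. C7-C9 drops to a single bond. At the saddle point, C7, C9, C8 and O2 make up a ring of four atoms. In the product, C9 bears a formyl group, made of C8 with its hydrogen and carbonyl oxygen, and C7 is a saturated carbon bearing the hydroxyl group, the methyl group and a hydrogen. Both barriers are electronic energies in the gas phase, counted from the separated molecules, on geometries from B3LYP-D3(BJ)/def2-SVP. 56.7 kcal/mol at B3LYP-D3(BJ)/def2-SVP, 62.3 kcal/mol at ωB97M-V/def2-TZVP: this step's barrier moves by +5.6 kcal/mol between the two. Over 179 steps of the class, computed alike, that change has a median of +5.3 kcal/mol; its middle eight tenths run from +2.7 kcal/mol to +9.2 kcal/mol: this step lies inside that span. For a next step computed alike expect the barrier at ωB97M-V/def2-TZVP within 3.9 kcal/mol of its barrier at B3LYP-D3(BJ)/def2-SVP plus the class's median: eight of ten or more of the counted steps lay inside. 5.6 kcal/mol is this step's miss with nothing added, 0.3 kcal/mol its miss with the median added (56.7 kcal/mol gives 62.0 kcal/mol, against 62.3 kcal/mol at ωB97M-V/def2-TZVP); the second is within the allowance. This step is itself among the 179 steps counted.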